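`F[C:8]([CH:6]=[CH2:5])=[CH2:7].O=C1C=CC(=O)[CH:2]=[C:3]1F`

Two bonds have to be made: C5-C2 forms and C7-C3 forms. Nothing breaks outright. I check that against the drawing before I go on.

The diene is `C=CC(=C)F`, with labels `F[C:8]([CH:6]=[CH2:5])=[CH2:7]`. C5 and C7 are its two methylene ends. C8 carries the fluorine, C6 carries a hydrogen. The other molecule is `O=C1C=CC(=O)C(F)=C1`, with labels `O=C1C=CC(=O)[CH:2]=[C:3]1F`. It is a ring of six atoms with two carbonyl groups, and one of its two ring double bonds holds a fluorine on C3 and a hydrogen on C2. That is the double bond that reacts.

Now I pair the ends. C5 goes to C2. C7 goes to C3. The fluorine-bearing C8 is the neighbour of C7. In the product both fluorines therefore sit on one side of the new ring, on C3 and on C8, with C7 between them.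

The rest is bookkeeping. C5-C6 drops to a single bond. C8-C7 drops to a single bond. C2-C3 drops to a single bond. C6-C8 rises to a double bond. The product is `O=C1C=CC(=O)[C@:3]2(F)[CH2:7][C:8](F)=[CH:6][CH2:5][C@H:2]12`, two fused rings with C2 and C3 at the junction.

At the saddle point the reacting atoms C2, C3, C7, C8, C6 and C5 form a ring of six atoms, and the approach is endo.

I need a convention before any energy: the level is B3LYP-D3(BJ)/def2-SVP in the gas phase and the energies are given in electronic energy, unless something else is named; a barrier is counted from the separated molecules. The saddle point and the minima on both sides were optimised there. Every other level is a single point on those geometries.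

What stays open? How much of this barrier hangs on the dispersion term? What does each of the other levels do to it? How high is it at each of them?

I take the dispersion term as my starting question, same basis set throughout. In the calculation, at B3LYP-D3(BJ)/def2-SVP, in electronic energy, the D3(BJ) dispersion term lowers the barrier, counted from the separated molecules, by 11.9 kcal/mol.

Next level. Here, set against B3LYP-D3(BJ)/def2-SVP, PBE0-D3(BJ)/def2-TZVP//B3LYP-D3(BJ)/def2-SVP moves the barrier, counted from the separated molecules, by 0.8 kcal/mol, which counts as about the same, both in electronic energy in the gas phase.

Then the remaining level. For this saddle point, set against B3LYP-D3(BJ)/def2-SVP, ωB97X-D/6-311+G(d,p)//B3LYP-D3(BJ)/def2-SVP raises the barrier, counted from the separated molecules, by 5.6 kcal/mol, both in electronic energy in the gas phase.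

Now the barriers themselves, in one line. The calculation finds that on the geometries optimised at B3LYP-D3(BJ)/def2-SVP, the saddle point's and those of the minima on both sides, the barrier in electronic energy above the separated molecules in the gas phase comes to 10.0 kcal/mol at B3LYP-D3(BJ)/def2-SVP, 22.0 kcal/mol at B3LYP/def2-SVP, 10.8 kcal/mol at PBE0-D3(BJ)/def2-TZVP and 15.6 kcal/mol at ωB97X-D/6-311+G(d,p).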